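On seeing `c1cccc2c1c(=O)cc([nH]2)NC[C@@H](NC(=O)OC(C)(C)C)C[N:7](Cc1cc(c(Cl)cc1)Cl)CCC[CH2:6][Br:3]>>c1c(C[N+:7]2(CCC[CH2:6]2)C[C@@H](CNc2cc(=O)c3c(cccc3)[nH]2)NC(OC(C)(C)C)=O)ccc(c1Cl)Cl.[Br-:3]`, the forecaster thought of charge before anything else. In kind, the step is a cyclisation in which an amine displaces bromide from its own chain.

What do the drawn structures settle? In the reactant, N7 is a tertiary amine nitrogen with three carbon substituents: a benzyl group bearing two chlorines, a four-carbon chain ending in C6, and the arm that leads to the carbamate. N7-C6 forms and C6-Br3 breaks. A neutral reactant gives a cation and a bromide anion. The cationic product contains a five-membered ring.

What has to be known next is the height of the barrier. The forecaster reasoned that two neutral groups becoming an ion pair would find nothing outside the molecule to pay for the charge separation. The forecaster expected several features to bring the barrier down. A five-membered closure should be the favourable case, since the four-carbon tether should cost little. The forecaster judged that the benzyl group with its two chlorines would slightly weaken the nitrogen as a nucleophile. It reasoned that the flexible chain could fold so that hydrogens on the carbamate nitrogen, the secondary amine and the ring nitrogen would meet the departing bromide. That contact might lower the barrier, though the reactant might be folded to some extent as well.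

And the two changing bonds? The forecaster reasoned that poorly supported charge separation would leave C6-Br3 greatly stretched at the saddle point. It expected N7-C6 to be fairly advanced there, and it expected that bond to stay well above its final length.

OrbMol v2 (a neural network potential) gave both energies and geometries. Throughout, the measure is gas-phase free energy (298 K, 1 atm, low modes treated after Grimme), from the minimum at the start of the path, where nothing else is named.

How high is the climb, then? The computation shows a 28.9 kcal/mol barrier. The blind guess of 24.0 kcal/mol for the barrier turned out 4.9 kcal/mol too low. How do the two sides of the step compare? Next comes a 14.3 kcal/mol reaction energy from the first minimum to the last, with the products still together as an ion pair. The path began from one starting conformer.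

What, then, does the saddle point look like? The breaking bond comes first, and the reactant supplies its reference: the optimised structure has C6-Br3 at 1.95 Å at the path's start. The saddle point has C6-Br3 of length 2.52 Å in the transition state. The forecast of 2.58 Å for C6-Br3 ended up 0.06 Å too long.

How much bonding remains there, and how much has appeared? Here the Wiberg bond orders are those of GFN2-xTB. The saddle point carries a C6-Br3 bond order of 0.54 at the saddle point, beside an N7-C6 bond order of 0.33.

That leaves the length of the new bond. The product has an N7-C6 distance of 1.53 Å at the path's end. The saddle point has an N7-C6 distance of 2.03 Å at the transition state. The guess of 2.09 Å for N7-C6 came out 0.06 Å too long. The potential was fitted to ωB97M-V with def2-TZVPD. The reaction energy is uphill only because nothing solvates the ions in the gas phase: in a polar solvent such a ring closure runs downhill, to the ammonium salt.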